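Faced with `N([C@@H]1c2c(OC(C)(C)[C@H]1[OH:6])ccc(OCCC)c2)(S(=O)(C)=O)C.C[C:4]([n+:9]1ccc(cc1)N(C)C)=O.[O-:8]C(=O)C(C)C>>CS(=O)(=O)N([C@@H]1c2cc(ccc2OC([C@H]1[O:6][C:4](=O)C)(C)C)OCCC)C.CC(C)C([OH:8])=O.c1c[n:9]ccc1N(C)C`, the forecaster reasoned that the reactants should lie together as a tightly bound ion pair. The forecaster was shown the structures, the bonds that change, the method and the questions, but no number. The drawing shows an acyl transfer from an acyl pyridinium ion to an alcohol, with a carboxylate taking the proton.

What does an ion pair mean for the height of the step? The forecaster reasoned that the ion pair would be strongly stabilised and that charge would have to reorganise before reaction. It judged that charge neutralisation should provide a large driving force. It reasoned that the electrophilic acetyl carbon and the good pyridine leaving group would favour reaction. Against this, it argued that the carbons flanking the hydroxyl carbon would hinder approach to C4 and that the ion pair would have to loosen.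

What about the proton and the new carbon-oxygen bond? The forecaster reasoned that a neutral alcohol would be a poor nucleophile. It thought that O6 would gain nucleophilicity only as the carboxylate pulled H6 away. In the gas phase the carboxylate should be a strong base, so H6 should lie closer to O8 than to O6. The forecaster expected O6-C4 to be partly developed and longer than a normal single bond. It reasoned that the secondary oxygen would approach late and that the acetyl carbon would be only partly pyramidalised.

What can be tested against all this? The origin of the structures and energies is OrbMol v2, which is a neural network potential. The potential mimics ωB97M-V/def2-TZVPD. The electronic energies were corrected by a small network taught on related steps at the potential's target DFT level. Barriers count from the starting minimum, in gas-phase electronic energy; in that minimum the molecules lie together as one complex.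

How much energy does the step release overall? The computation gives a reaction energy that comes to -14.7 kcal/mol from start to end of the path, where the products remain together as one complex. And how high is the barrier, the quantity the whole estimate aimed at? The same treatment arrives at a barrier that comes to 7.3 kcal/mol. The blind forecast of 12.0 kcal/mol for the barrier was 4.7 kcal/mol too high. The barrier is counted from a single conformer and arrangement of the partners, and a lower one may exist.

Each changing bond has a length and a bond order at the saddle point. GFN2-xTB yielded the Wiberg bond orders.

What is left of C4-N9, the bond that breaks to the pyridine? The structures have a C4-N9 length of 1.46 Å at the path's reactant end against C4-N9 measuring 1.49 Å at the saddle. Beside that stands a bond order of 0.88 for C4-N9.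

And how much exists of the bond that forms to the acetyl carbon? The saddle point has a bond order of 0.22 for O6-C4. The yardstick for its length is O6-C4 measuring 1.36 Å at the path's product end. Against it stands O6-C4 measuring 2.15 Å in the transition structure. The forecast of 1.72 Å for O6-C4 turned out 0.43 Å too short.

What of O6-H6, the bond that breaks at the alcohol? The structures have O6-H6 of length 0.99 Å at the reactant end of the path against O6-H6 measuring 1.30 Å in the transition structure. Alongside comes a bond order of 0.30 for O6-H6.

That leaves H6-O8, the bond that forms at the carboxylate. The saddle point has a bond order of 0.53 for H6-O8. The reference for its length is H6-O8 measuring 0.97 Å at the path's product end. Next to it stands H6-O8 measuring 1.13 Å in the transition structure. The forecast of 1.12 Å for H6-O8 was 0.01 Å too short. Zero-point energy is missing from the electronic energies, and a hydrogen moves in this step. At the end of this path the pyridine has left the carbon; a shallow tetrahedral adduct on the way is not ruled out at the reference level.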